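Look at what the forecaster had in front of it: the structures, the bonds that change and the question asked, and not one number from the calculation. You get the same view: `c1cc(ccc1S(=O)(=O)N)N1C(=O)[C@H](/[CH:7]=[C:5](/c2ccc(Cl)cc2)[O:4][CH2:6][CH:3]=[CH2:2])CC1=O>>c1(ccc(cc1)S(N)(=O)=O)N1C(=O)C[C@H](C1=O)[C@@H:7]([C:5](=[O:4])c1ccc(cc1)Cl)[CH2:2][CH:3]=[CH2:6]`

The step is a Claisen rearrangement of an allyl enol ether.

Read it with me. In the reactant, C5 carries the para-chlorophenyl group and O4, and it is double-bonded to C7, which carries the imide ring. O4 carries the allyl chain C6, C3, C2, with its double bond between C3 and C2. Which bonds change? C2-C7 forms and C6-O4 breaks. O4-C5 becomes a double bond, as does C3-C6, while C5-C7 and C2-C3 each drop to a single bond. In the product, C5 is a ketone carbon, and the chain C2, C3, C6 ends in a terminal double bond.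

How high should the barrier be? The forecaster reasoned that the para-chlorophenyl group on C5 would stabilise the delocalised oxa-allyl fragment and lower the barrier. It expected altered conjugation of that ring with the enol ether to offset some of this gain. The forecaster judged that the imide ring on C7 would have a small net effect. It assumed that the polar imide and sulfonamide groups would be too remote to count. The forecaster concluded that the barrier should lie somewhat below that of the unsubstituted parent.

And the lengths? The forecaster reasoned that the aryl stabilisation would slacken the transition state slightly, so it expected a stretched C6-O4. It expected C2-C7 to be slightly compressed by the substituted terminus and to remain long.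

Now turn to the calculation. Both energies and geometries come from OrbMol v2, which is a neural network potential. The zero is the minimum on the reactant side, with gas-phase electronic energy.

How high is the climb? The calculation arrives at a barrier that comes to 32.9 kcal/mol. The blind guess of 27.0 kcal/mol for the barrier lies 5.9 kcal/mol under the calculated value. For the step as a whole, you have a reaction energy that comes to -18.8 kcal/mol from one end of the path to the other. The path began from one initial conformer.

Next, the transition state itself. Bond orders are of Wiberg's kind, from GFN2-xTB. Around O4 and C5, the transition state has O4-C5 with a bond order of 1.34 in the transition structure and C5-C7 with a bond order of 1.43. In the allyl part, it has C3-C6 with a bond order of 1.36 and C2-C3 with a bond order of 1.55.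

What of the breaking bond? At the transition state you find C6-O4 with a bond order of 0.46. The reactant shows C6-O4 of length 1.44 Å at the start of the path, and the transition state shows C6-O4 measuring 1.89 Å at the saddle point. The forecast of 2.00 Å for C6-O4 is 0.11 Å longer than the calculated value.

And the forming bond? The transition state has C2-C7 with a bond order of 0.33. The product shows C2-C7 of length 1.56 Å in the path's last minimum, and the transition state shows C2-C7 of length 2.22 Å at the saddle. The guess of 2.30 Å for C2-C7 is 0.08 Å longer than the calculated value. The potential was trained to match ωB97M-V in def2-TZVPD. A shift fitted to DFT on related steps lowered the energy of the saddle point by three tenths of a kcal/mol.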